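Which bonds change in the step `COC(OC)[C:9]#[C:7][CH2:2][N+:5](C)(C)[O-:4]>>COC(OC)[C:9](=[C:7]=[CH2:2])[O:4][N:5](C)C`, and what does this step say about a further step of its class?

In the reactant `COC([C:9]#[C:7][CH2:2][N+:5](C)(C)[O-:4])OC`, C2 is a methylene carbon bonded to N5 and to the alkyne carbon C7. N5 carries a formal positive charge, two methyl groups and O4, which carries a formal negative charge. C9, the other alkyne carbon, bears a carbon with two methoxy groups and one hydrogen. The step drawn here, read from left to right, is a [2,3] shift of propargylamine N-oxides to O-allenyl hydroxylamines.

The product `[CH2:2]=[C:7]=[C:9]([O:4][N:5](C)C)C(OC)OC` is a neutral molecule with no formal charges. C9, C7 and C2 form an allene, with C2 as its methylene end. C9 bears O4 and the carbon with the two methoxy groups, and O4 is bonded to N5, an amine nitrogen with its two methyl groups. The new bond on the product side is C9-O4. The bond that is gone is C2-N5. C7-C2 rises to a double bond, and the triple bond C9-C7 is drawn as a double bond in the product.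

Electronic energies in the gas phase are used throughout; one set of geometries, optimised at B3LYP-D3(BJ)/def2-SVP, serves both levels; each reaction energy is taken between the reactant and the product, each at its lowest located minimum. This step's reaction energy is -23.1 kcal/mol at B3LYP/def2-SVP and -22.9 kcal/mol at B3LYP-D3(BJ)/def2-SVP; the shift is +0.2 kcal/mol. Among the 36 steps counted for this class, the shift has a median of +2.6 kcal/mol, eight of ten from +0.5 kcal/mol to +3.1 kcal/mol; this step, one of those counted, lies under that span. On a further step of the class, its reaction energy at B3LYP/def2-SVP plus 2.6 kcal/mol stands for the one at B3LYP-D3(BJ)/def2-SVP, with a margin of 2.1 kcal/mol, that span's farthest reach from its median; what the margin covers is the shift's spread among the counted steps, not the error of either level; a margin of more than half the median (2.1 kcal/mol on 2.6 kcal/mol) leaves the sign of the shift settled in eight cases of ten and its size open between +0.5 kcal/mol and +3.1 kcal/mol: what carries over is which way, not how far. For this step the rule yields -23.1 kcal/mol plus 2.6 kcal/mol, that is -20.5 kcal/mol; the calculation at B3LYP-D3(BJ)/def2-SVP has -22.9 kcal/mol; the two values lie 2.4 kcal/mol apart, outside the margin; taken over unchanged, the value at B3LYP/def2-SVP would lie 0.2 kcal/mol from the one at B3LYP-D3(BJ)/def2-SVP: closer than the rule's estimate. B3LYP-D3(BJ)/def2-SVP puts this step's reaction energy too low: on the same geometries ωB97M-V/def2-TZVP gives -16.3 kcal/mol.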